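What happens to the bonds in the step `CN(C)[C:2]([O:6][CH2:8][C:5](C1CC1)=[CH2:9])=[S:4]>>CN(C)[C:2](=[O:6])[S:4][CH2:9][C:5](C1CC1)=[CH2:8]`, and what barrier does the calculation give for it?

The reactant `[CH2:9]=[C:5]([CH2:8][O:6][C:2](=[S:4])N(C)C)C1CC1` carries a dimethylamino group on C2, which is also double-bonded to S4 and single-bonded to O6. O6 is joined to the methylene carbon C8, and C8 to C5. C5 bears a cyclopropyl ring and holds the terminal methylene carbon C9 by a double bond. As drawn, from left to right, this step is a concerted [3,3] rearrangement of an O-allylic thiono compound to the S-allylic thiolo compound. S4 and C9 stand at the two ends of the reacting chain S4, C2, O6, C8, C5, C9. S4-C9 forms, a new bond between the sulfur and that methylene end, and O6-C8 breaks. C2-O6 rises to a double bond and S4-C2 drops to a single bond. C8-C5 rises to a double bond and C5-C9 drops to a single bond. The product `[CH2:8]=[C:5]([CH2:9][S:4][C:2](=[O:6])N(C)C)C1CC1` has a carbonyl group at C2 and a sulfur bridge from C2 to C9, and its terminal methylene carbon is now C8.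

Electronic energies in the gas phase, barriers from the reactant at its lowest located minimum; both levels on geometries from B3LYP-D3(BJ)/def2-SVP. 27.3 kcal/mol at B3LYP-D3(BJ)/def2-SVP, 33.0 kcal/mol at ωB97M-V/def2-TZVP: this step's barrier moves by +5.7 kcal/mol between the two. Among the 201 steps of its class computed alike the median move is +5.1 kcal/mol; between +4.1 kcal/mol and +5.8 kcal/mol lie eight of ten: this step lies inside that span. Take the barrier at B3LYP-D3(BJ)/def2-SVP of a next step computed alike and add the median of its class; the barrier at ωB97M-V/def2-TZVP should lie within 1.0 kcal/mol of that: eight of ten or more of the counted steps lay inside. Left as it stands, this step's 27.3 kcal/mol at B3LYP-D3(BJ)/def2-SVP lies 5.7 kcal/mol from its barrier at ωB97M-V/def2-TZVP; the class's median added gives a sum of 32.4 kcal/mol, 0.6 kcal/mol away: within the allowance. The 201 steps counted include this step.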